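`[H]/N=[C:4]1\[O:5][CH2:7][CH2:2]1`

What must happen to C2-C7, C4-O5, C4-C2 and C7-O5 in `[H]/N=[C:4]1\[O:5][CH2:7][CH2:2]1>>[O:5]=[CH2:7].N=[C:4]=[CH2:2]`, and what barrier does this step have in two kinds of calculation, set among the steps of its class? The class of this step gathers steps that start from one molecule, drawn from two public data sets and recomputed alike, in each of which, as here, a carbon-carbon bond breaks, a carbon-oxygen bond breaks, a carbon-carbon single bond becomes a double bond and a carbon-oxygen single bond becomes a double bond. Membership goes by the changing bonds and by which of them share an atom, not by what else the molecule bears; the largest member has 9 non-hydrogen atoms. The reactant, `[H]/N=[C:4]1\[O:5][CH2:7][CH2:2]1`, is an oxetane, a four-membered ring of C4, O5, C7 and C2 with O5 as its one oxygen. C4 is bonded to O5 and C2, and outside the ring it carries a double bond to a nitrogen that bears one hydrogen, an imine group. C7 and C2 are both methylene carbons. The two bonds to be cut lie opposite each other in the ring and share no atom: C2-C7 breaks and C4-O5 breaks. C4-C2 rises to a double bond, and C7-O5 rises to a double bond. At the saddle point the reacting atoms form a ring of four atoms. Two molecules come apart. One is formaldehyde, `[CH2:7]=[O:5]`, in which O5 is double-bonded to the methylene carbon C7. The other is the ketenimine `[CH2:2]=[C:4]=N`, in which C4 bears two double bonds, one to the methylene carbon C2 and one to the nitrogen. Geometries from B3LYP-D3(BJ)/def2-SVP; on them electronic energies in the gas phase, barriers from the minimum at the reactant end of the path. From B3LYP-D3(BJ)/def2-SVP to ωB97M-V/def2-TZVP this step's barrier goes from 63.7 kcal/mol to 66.0 kcal/mol: by +2.3 kcal/mol. Eight of ten of the 99 steps of its class computed alike show a move between +1.7 kcal/mol and +5.4 kcal/mol, with a median of +3.8 kcal/mol: this step lies inside that span. What to allow for on a next step of this class computed alike: 2.1 kcal/mol around the barrier at B3LYP-D3(BJ)/def2-SVP with the class's median added, as in eight of ten or more of these steps. If nothing is added, this step's barrier at B3LYP-D3(BJ)/def2-SVP is 2.3 kcal/mol off the one at ωB97M-V/def2-TZVP; the class's median added gives a sum of 67.5 kcal/mol, 1.5 kcal/mol away: within the allowance. This step belongs to the 99 steps counted.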